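`F[C:6]Cl.Cc1ccc([SiH3:2])cc1`

Start with what sits on each reacting atom. C6 carries a fluorine and a chlorine and nothing else: it has no hydrogen and no carbon attached. Si2 sits directly on a benzene ring and carries three hydrogens, one of them named H2. Opposite Si2 on that ring stands a methyl group, the only other substituent on the ring.

The reaction as drawn is `F[C:6]Cl.Cc1ccc([SiH3:2])cc1>>Cc1ccc([SiH2:2][C@@H:6](F)Cl)cc1`. The step drawn here, read from left to right, is an insertion of a singlet carbene into the Si-H bond of a hydrosilane.

Compare the two sides. Two separate molecules go in and one comes out. C6-Si2 is a new bond, C6-H2 is a new bond, and Si2-H2 breaks. So H2 moves from Si2 to C6, and the two heavy atoms end up joined. On the left C6 has two bonds, on the right four. Si2 has four single bonds on both sides of the arrow: in the drawn product one of its hydrogens has been replaced by the C6 group. The fluorine and the chlorine stay on C6; the two other hydrogens and the ring stay on Si2; the methyl group plays no part in the change of bonds. In the drawn product C6 holds four different groups, namely fluorine, chlorine, the former H2 and the silicon group, and the drawing gives it one definite configuration.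

Heights and distances are what the drawing leaves open, and those are what the calculation is for. Its energies follow one convention: unless something else is named, an energy here is an electronic energy at B3LYP-D3(BJ)/def2-SVP in the gas phase and a barrier is counted from the complex of the two partners. For the bonds, the bond orders are of Wiberg's kind, in the IAO basis and the charges are IAO charges.

Where does the transition state lie? The transition state comes at 65% of the stretch of the path in which the bonds change. The atoms to check there are C6, Si2 and H2. The point at 65% of the stretch of the path in which the bonds change has an electronic energy at B3LYP-D3(BJ)/def2-SVP in the gas phase of 8.3 kcal/mol above the complex of the two partners, with 2.20 Å for C6-Si2 (bond order 0.42), 1.83 Å for C6-H2 (0.29), 1.56 Å for Si2-H2 (0.63).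

How high is the climb to that point? The calculation gives an 8.3 kcal/mol barrier at B3LYP-D3(BJ)/def2-SVP in the gas phase, in electronic energy, above the complex of the two partners. Beside it stands an 8.3 kcal/mol barrier at ωB97M-V/def2-TZVP//B3LYP-D3(BJ)/def2-SVP in the gas phase, in electronic energy, above the complex of the two partners.

How far have the three bonds moved at the transition state, counted by bond order? The three forming and breaking bonds have made 38% of their change in bond order at the transition state, on average: by that measure (under 40% early, over 60% late) it is early; where it lies on the way, in per cent of the stretch, is another measure.

How much is left of Si2-H2 on the far side of the climb, and what has become of C6-H2? The point at 99% of the stretch of the path in which the bonds change has an electronic energy at B3LYP-D3(BJ)/def2-SVP in the gas phase of 27.4 kcal/mol below the complex of the two partners, with 1.96 Å for C6-Si2 (bond order 0.79), 1.12 Å for C6-H2 (0.90), 2.05 Å for Si2-H2 (0.04). At 99% of that stretch the path is not yet at its end: the energy there lies 37.9 kcal/mol above the minimum at the product end of the path. For the whole step there is a -65.3 kcal/mol reaction energy at B3LYP-D3(BJ)/def2-SVP in the gas phase, in electronic energy, between the minima at the two ends of the path.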